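`OC[C:4](/[CH:5]=[CH:3]/CCC[CH:6]=[CH2:9])=[CH2:2]`

As drawn, C4 carries a hydroxymethyl group and is joined by a double bond to the methylene end C2. C5 links C4 by a single bond to C3, and a double bond joins C5 and C3. A chain of three methylene groups connects C3 to C6, and C6 is joined by a double bond to the methylene end C9. The reaction reads `OC[C:4](/[CH:5]=[CH:3]/CCC[CH:6]=[CH2:9])=[CH2:2]>>OC[C:4]1=[CH:5][C@@H:3]2CCC[C@H:6]2[CH2:9][CH2:2]1`.

As drawn, from left to right, this step is an intramolecular Diels-Alder reaction.

C3-C6 forms and C2-C9 forms. C3-C5 drops to a single bond, C4-C2 drops to a single bond, C6-C9 drops to a single bond, and C5-C4 rises to a double bond. The product holds a five-membered ring fused to a six-membered ring. The transition state discussed here has a trans ring fusion.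

The forecaster reasoned that the hydroxymethyl group would neither lower nor raise the barrier much. It argued that the barrier would depend mainly on the cost of bringing two weakly polarized pi systems together while the diene took up its cisoid form. The short tether should hold the alkene near C3 and should also force some twisting. The forecaster thought the trans arrangement would cost a little more than its alternative. For the overall energy, the forecaster reasoned that two sigma bonds replacing two pi bonds would make the step downhill and that the new ring junction would give some of this back.

For the discussion of the numbers, energies are given in electronic energy at ωB97M-V/def2-TZVP//B3LYP-D3(BJ)/def2-SVP in the gas phase and a barrier is counted from the reactant at its lowest located minimum, unless something else is named. The calculation gives a 29.1 kcal/mol barrier above the reactant at its lowest located minimum, in electronic energy at ωB97M-V/def2-TZVP//B3LYP-D3(BJ)/def2-SVP in the gas phase. On the height of the climb, the blind forecast of 28.0 kcal/mol for the barrier in electronic energy above the reactant at its lowest located minimum at ωB97M-V/def2-TZVP//B3LYP-D3(BJ)/def2-SVP in the gas phase proved 1.1 kcal/mol too low, which counts as a hit.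

The sequence of energy kinds opens with a 29.7 kcal/mol barrier above the reactant at its lowest located minimum, in electronic energy with zero-point energy at ωB97M-V/def2-TZVP//B3LYP-D3(BJ)/def2-SVP in the gas phase. Next comes a 28.5 kcal/mol barrier above the reactant at its lowest located minimum, in enthalpy at ωB97M-V/def2-TZVP//B3LYP-D3(BJ)/def2-SVP in the gas phase. Free energy enters as a 32.2 kcal/mol barrier above the reactant at its lowest located minimum, in free energy (harmonic, 1 atm) at ωB97M-V/def2-TZVP//B3LYP-D3(BJ)/def2-SVP in the gas phase. The treatment of the low modes then gives a 31.4 kcal/mol barrier above the reactant at its lowest located minimum, in free energy (low modes after Grimme, 1 atm) at ωB97M-V/def2-TZVP//B3LYP-D3(BJ)/def2-SVP in the gas phase.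

The standard state of a free energy for dissolved species is the reference concentration to which every species is referred. On that footing the harmonic treatment gives a 32.2 kcal/mol barrier above the reactant at its lowest located minimum, in free energy (harmonic, 1 M) at ωB97M-V/def2-TZVP//B3LYP-D3(BJ)/def2-SVP in the gas phase. The low-mode treatment gives a 31.4 kcal/mol barrier above the reactant at its lowest located minimum, in free energy (low modes after Grimme, 1 M) at ωB97M-V/def2-TZVP//B3LYP-D3(BJ)/def2-SVP in the gas phase.

Each of these values shares one zero. The path has a starting point of its own at its reactant end, and from there the count yields a 25.0 kcal/mol barrier above the minimum at the reactant end of the path, in electronic energy at ωB97M-V/def2-TZVP//B3LYP-D3(BJ)/def2-SVP in the gas phase.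

The step ends at the bicyclic product. The step shows a reaction energy that comes to -35.9 kcal/mol between the reactant and the product, each at its lowest located minimum, in electronic energy at ωB97M-V/def2-TZVP//B3LYP-D3(BJ)/def2-SVP in the gas phase. The blind forecast of -36.0 kcal/mol for the reaction energy in electronic energy between the reactant and the product, each at its lowest located minimum at ωB97M-V/def2-TZVP//B3LYP-D3(BJ)/def2-SVP in the gas phase proved 0.1 kcal/mol too low, which counts as a hit. The path shows a reaction energy that comes to -40.0 kcal/mol between the minima at the two ends of the path, in electronic energy at ωB97M-V/def2-TZVP//B3LYP-D3(BJ)/def2-SVP in the gas phase. The same path shows a reaction energy that comes to -37.0 kcal/mol between the minima at the two ends of the path, in electronic energy at B3LYP-D3(BJ)/def2-SVP in the gas phase.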